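As a chemist I start from the drawing: `[C:2](#[CH:1])c1c(C2CCCCC2)c2ccc(C(=O)O)cc2n1CC(N1CCC(CC1)N(C)C)=O.c1cc(F)ccc1C[N:5]=[N+:4]=[N-:8]>>[cH:1]1[c:2](-c2c(C3CCCCC3)c3c(cc(C(O)=O)cc3)n2CC(=O)N2CCC(N(C)C)CC2)[n:5](Cc2ccc(cc2)F)[n:4][n:8]1`. This is a cycloaddition of an azide to a terminal alkyne that gives the 1,5-triazole. The substrate carries the alkyne on an indole ring, with C1 as the terminal carbon bearing hydrogen and C2 bonded to the ring carbon next to the ring nitrogen. The neighbouring ring carbon bears a cyclohexyl group, and the ring nitrogen bears a side chain with an amide. In the fluorobenzyl azide, N5 bears the benzyl group, N4 is the middle nitrogen and N8 the terminal one. In the product, C1-N8 and C2-N5 are new bonds, and C1 keeps its hydrogen. The indole and the benzyl group stand on neighbouring atoms of the triazole.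

The forecaster was given the structures, the bonds that change, the method and the questions, but no number. The forecaster reasoned that the main cost would be distorting the two linear units. It expected early bonding to repay this only in part. The forecaster argued that the cyclohexyl group and the substituent on the ring nitrogen would stand in the way at C2. It expected the benzyl-bearing N5 to make that approach harder. The forecaster assumed that contacts between such large partners would be partly lost at the transition state. It expected both effects to push the barrier up slightly. The forecaster expected C1-N8 to be the shorter of the two forming bonds. It reasoned that donation from the indole would make C1 somewhat nucleophilic, and that C1 would meet an electrophilic N8 at the open end. It expected C2-N5 to be the longer because groups on both partners would stand in its way.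

Behind both geometries and energies stands OrbMol v2, a neural network potential. The potential stands in for ωB97M-V with def2-TZVPD. A small network taught on similar steps at the potential's target DFT level corrected geometries and energies alike. Counting starts at the partners' complex, in gas-phase electronic energy. The calculation arrives at a barrier that comes to 24.2 kcal/mol. The blind guess of 24.0 kcal/mol for the barrier was 0.2 kcal/mol too low. The step as a whole comes with an energy change of -70.3 kcal/mol between the minima at either end. The start is one located arrangement of the partners, in one conformer, which need not be the lowest.

Wiberg bond orders and charges are those of GFN2-xTB. Now the transition state itself, bond by bond. The two alkyne carbons show a bond order of 2.52 for C1-C2 in the transition state. The azide chain shows a bond order of 1.48 for N5-N4, beside a bond order of 2.04 for N4-N8. For the new bonds, the structure has a bond order of 0.30 for C1-N8 and a bond order of 0.21 for C2-N5.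

The product gives the yardstick for distance, with C1-N8 measuring 1.36 Å in the path's last minimum and a C2-N5 distance of 1.36 Å at the product end. Back at the transition state, the computation gives C1-N8 measuring 2.12 Å at the transition state. The forecast of 2.08 Å for C1-N8 lay 0.04 Å too short. For the other new bond, the optimised structure has C2-N5 at 2.19 Å at the saddle. The guess of 2.22 Å for C2-N5 ended up 0.03 Å too long.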